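The drawn structure is `c1(-c2ccc(NC([N:2]3[CH2:5][C@@H:3]([CH3:9])[NH:8][C@H:7]([CH3:4])[CH2:6]3)=O)cc2)cc(=O)c2c(cc(OC)c(c2o1)OC(C)C)O`. Start at the methoxy group on the benzene ring of the fused chromone core. Walking round that ring, we pass a hydroxyl group and then, on a carbon ortho to the ring oxygen, an isopropoxy group. The fused oxygen ring carries a ketone and, on the carbon beside its oxygen, a phenyl ring. At the para position of that phenyl ring sits a urea link, whose carbonyl carbon is bonded to N2 of a piperazine ring. The neural network potential OrbMol v2 supplied energies and geometries. The moving part is that ring, C5-C3-N8-C7-C6-N2. The atoms C5 and C6 flank N2, while C3 and C7 flank N8. C3 carries the methyl group C9, C7 carries the methyl group C4, and N8 carries H8. N2 stands opposite N8 in the ring and holds the urea. The step is a piperazine ring leaving its chair. The drawing leaves several questions open. Which chair does the ring start from, and where do C9, H8 and C4 sit in it? Must a chair with an axial group be the lower chair? What form does the ring reach? Do the angle sums at N8 and N2 change along the path? How much energy does the motion take? The chair is the one in which C9 on C3 is axial, H8 on N8 is axial and C4 on C7 is equatorial. A chair with an axial group need not be the lower of the ring's two chairs. From the chair the ring moves to a boat-like form. The sum of the three bond angles at N8 is about 330° in the chair, 332° at the saddle point and about 335° in the boat-like form. The sum of the three bond angles at N2 is about 360° in the chair, 360° in the transition state and about 360° in the boat-like form. The potential imitates ωB97M-V with def2-TZVPD. The energies follow the same path, from the chair through the saddle point to the boat-like form. Counting starts at the starting minimum, in gas-phase electronic energy. The chair sets out with a climb of 6.0 kcal/mol to the saddle point. One starting conformer lies behind the barrier. Counted from the start, the final form is 1.6 kcal/mol higher. The boat-like form faces a return barrier of 4.4 kcal/mol. This is the first leg of a ring inversion; the way on to the other chair was not computed.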